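The phenyl member: `C[n:7]1[n:2][n:1][c:5](-c2ccccc2-c2ccccc2)[n:3]1>>C[N-:7][N+:3]#[C:5]c1ccccc1-c1ccccc1.[N:2]#[N:1]`. The bromo member: `C[n:7]1[n:2][n:1][c:5](-c2ccccc2Br)[n:3]1>>C[N-:7][N+:3]#[C:5]c1ccccc1Br.[N:2]#[N:1]`.

As drawn, from left to right, either reaction is a loss of dinitrogen from a 2-substituted tetrazole to a nitrile imine.

Both reactions start from the same heterocycle, a tetrazole ring of five atoms, four of them nitrogen and one carbon. Going round the ring from the carbon, the atoms run C5, N1, N2, N7, N3, and N3 closes the ring back to C5. A methyl group sits on N7, and a benzene ring is attached to C5. Two bonds break, C5-N1 and N7-N2, and the drawing shows no bond that forms. These two breaks open the ring at two places and set N1 and N2 free as one molecule of dinitrogen, drawn with a triple bond between them. The other product is an open chain of C5, N3 and N7: C5 is drawn with a triple bond to N3, N3 bears a positive formal charge, and N7 bears a negative formal charge and the methyl group. The one group that differs stands on the benzene ring, at the ortho position, on a ring carbon adjacent to the one attached to C5. In the phenyl member this group is a second phenyl ring, joined through a carbon-carbon single bond; in the bromo member it is a bromine atom. It sits neither on an atom that loses a bond nor on a neighbour of one: two carbon atoms lie between it and C5. The group stays in its place in the nitrile imine.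

The zero of both barriers is the reactant at its lowest located minimum; the level and the medium stay the same throughout: B3LYP-D3(BJ)/def2-SVP, in the gas phase; each structure is optimised at B3LYP-D3(BJ)/def2-SVP, and the harmonic frequencies are computed on it at the same level; a gap is called only where it is larger than 1.0 kcal/mol; a free energy here means 298.15 K and an ideal gas at 1 atm for every molecule. In electronic energy one finds a barrier of 41.6 kcal/mol for the phenyl member and of 41.6 kcal/mol for the bromo member, alike to the tenth and so too close to call. For the phenyl member the barrier in free energy is 36.9 kcal/mol, for the bromo member it is 38.0 kcal/mol; the gap is 1.1 kcal/mol, and the lower barrier is the phenyl member's. From electronic energy to free energy the phenyl member's barrier moves by -4.7 kcal/mol and the bromo member's by -3.6 kcal/mol; the bromo member's barrier less the phenyl member's makes a gap of 0.0 kcal/mol before the change and of +1.1 kcal/mol after, a move of 1.1 kcal/mol. Over 46 counted pairs, made of 46 reactions of this class, 4.7 kcal/mol is the median size of a barrier's move and 0.2 kcal/mol that of a gap's; eight of ten gaps move by 0.6 kcal/mol or less; taken over the 30 pairs whose gap is called in electronic energy: the same order in free energy in 25, the other order in none, too close to call in 5; this pair is one of those counted. As for a further pair of this class, the gap in electronic energy carries over to free energy as it is, within 0.6 kcal/mol in eight cases of ten; the barriers themselves move at least twice as far: 4.7 kcal/mol in the median against 0.2 kcal/mol; these numbers leave aside how near the harmonic treatment comes to the truth. This pair's own move of the gap, 1.1 kcal/mol, lies beyond the 0.6 kcal/mol that covers eight cases of ten; too close to call in electronic energy, the pair's order is called in free energy: the phenyl member has the lower barrier.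

How often such an estimate holds was counted on some computed cases of the class; for further cases it may hold less often.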